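`C/[N:8]=[N+:3](\C)[N-:6]c1ccccc1.C[C:7]#[CH:1]`

Methyl on N8, methyl on N3, phenyl on N6; on the other partner, methyl on C7 and a hydrogen on C1: those are the groups at the reacting atoms in `C/[N:8]=[N+:3](\C)[N-:6]c1ccccc1.C[C:7]#[CH:1]>>C[N:8]1[N:3](C)[N:6](c2ccccc2)[CH:1]=[C:7]1C`. The step drawn here, read from left to right, is a 1,3-dipolar cycloaddition of an azimine to an alkyne.

Reading the azimine `C/[N:8]=[N+:3](\C)[N-:6]c1ccccc1` along its chain: N8, N3 and N6 are linked in a row, three nitrogens with N3 in the middle. N8 carries its methyl group and a double bond to N3. N3 carries the second methyl group and the formal plus charge, and a single bond runs from it to N6. N6 holds the formal minus charge and is bonded to a carbon of the phenyl ring. The alkyne `[CH:1]#[C:7]C` is propyne: C7 and C1 share the triple bond, C7 is the internal carbon with the methyl group, and C1 is the terminal carbon with its hydrogen.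

The two ends of the nitrogen chain meet the two alkyne carbons: the methyl-bearing end N8 pairs with the methyl-bearing carbon C7, and the phenyl-bearing end N6 pairs with the terminal carbon C1. N8-C7 forms and N6-C1 forms, two new bonds. N8-N3 drops to a single bond. C7-C1 goes from triple to double as drawn. The phenyl ring and the three methyl groups stay as they are.

The product `C[C:7]1=[CH:1][N:6](c2ccccc2)[N:3](C)[N:8]1C` is a five-membered ring closed by those two new bonds, with no formal charges left, and C7-C1 is the ring's one double bond.

Gas phase, electronic energies, barriers from the separated molecules; the geometries come from B3LYP-D3(BJ)/def2-SVP.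

This step's barrier is 10.2 kcal/mol at B3LYP-D3(BJ)/def2-SVP and 15.6 kcal/mol at ωB97M-V/def2-TZVP: it moves by +5.4 kcal/mol.

Of its class 255 steps are computed alike: for them that move has a median of +6.0 kcal/mol, and eight of ten lie between +3.8 kcal/mol and +7.3 kcal/mol: this step lies inside that span.

In eight of ten or more of these steps the class's median, added to the barrier at B3LYP-D3(BJ)/def2-SVP, gave the barrier at ωB97M-V/def2-TZVP to within 2.2 kcal/mol: on a next step of the class computed alike allow for that much.

This step's own sum, 16.2 kcal/mol, misses its barrier at ωB97M-V/def2-TZVP by 0.6 kcal/mol: within the allowance.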